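At the reactant end of the path, before any bond has started to change, the step stands as drawn: `CC(=O)/[CH:1]=[N+:9](/C)[O-:7].CO[C:2]#[C:8]C>>CO[C:2]1=[C:8](C)[O:7][N:9](C)[C@H:1]1C(C)=O`. The step drawn here, read from left to right, is a 1,3-dipolar cycloaddition of a nitrone to an alkyne.

What is each molecule? The one on the left carries a carbon-nitrogen double bond, C1-N9. N9 bears a formal positive charge and its neighbour O7 a formal negative charge. The other molecule is an open-chain alkyne, whose triple bond joins C2 and C8. It bears no formal charge.

What sits on the reacting atoms? C1 carries one hydrogen and an acetyl group, bonded to C1 through the carbonyl carbon. N9 carries a methyl group, and O7 has N9 as its only neighbour. On the alkyne, C2 carries a methoxy group through its oxygen, and C8 carries a methyl group.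

Which new bonds are made? Two bonds form. C1-C2 joins the carbon of the nitrone to the alkyne carbon with the methoxy group. O7-C8 joins the oxygen of the nitrone to the alkyne carbon with the methyl group.

What becomes of the bonds already there? C1-N9 drops to a single bond. C2-C8 drops to a double bond. N9-O7 is drawn as a single bond on both sides of the arrow, and the formal charges on N9 and O7 are gone in the product.

What does the product look like? It holds one ring of five atoms, running C1, C2, C8, O7, N9 and back to C1. The double bond between C2 and C8 lies inside this ring, with the methoxy group still on C2 and the methyl group still on C8. N9 keeps its methyl group. C1 is now a stereocentre, bonded to its hydrogen, the acetyl group, N9 and C2.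

What lies between the two ends? At the saddle point the reacting atoms form a ring of five atoms. How far have the forming bonds come there, and where does this step stand among its like?

How far a bond has come means the share that it has made of its change in Wiberg bond order between the path's two ends; energies are electronic, at B3LYP-D3(BJ)/def2-SVP, in the gas phase, counted from the complex of the two partners. 19.8 kcal/mol up to the saddle point, -38.0 kcal/mol from end to end of the path. The saddle point has C1-C2 at 2.16 Å (bond order 0.32) and O7-C8 at 2.19 Å (bond order 0.28).

There the two forming bonds have come 31% of their way on the mean; in its class, 223 steps computed alike, the median is 31% and eight of ten lie between 28% and 33%: this step lies inside that span. Cut in two at their median reaction energy, -43.3 kcal/mol, these steps part so: the more downhill half has its saddle points at a median of 29%, the other half at 32%: in this class the bonds have come less far at the saddle points of the more downhill steps; this step is of the less downhill half. Its class beside two others computed alike, in the order of their median reaction energies; each gives that median and the median of how far the bonds have come at the saddle points: this step's class, 223 steps: -43.3 kcal/mol, 31%; a four-electron ring opening of a 2H-oxete, 209 steps: -27.6 kcal/mol, 48%; an electrocyclic ring opening of a cyclobutene, 210 steps: -9.5 kcal/mol, 45%. A next step of this step's class has 3 points to allow for around the class's median: eight of ten or more of its steps keep within that; less far the more downhill that next step is.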